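I look at the reacting atoms first: `C[C:3](C)=[CH:2]F.Fc1cc(F)cc([C:5](=[O:7])[O:1][OH:4])c1>>C[C:3]1(C)[C@H:2](F)[O:4]1.Fc1cc(F)cc([C:5]([OH:7])=[O:1])c1`. C3 carries two methyl groups. C2 carries one fluorine and one hydrogen, and a double bond joins C2 to C3. On the other partner, C5 is a carbonyl carbon bonded to O7 and O1, and it sits on a ring with two fluorines. O1 is bonded to O4, and O4 carries H4.

As drawn, from left to right, this step is an epoxidation of an alkene by a peracid (the Prilezhaev reaction).

I commit to the bookkeeping. C3-O4 and C2-O4 form. O4-O1 and O4-H4 break. H4-O7 forms. C3-C2 drops to a single bond, C5-O7 drops to a single bond, and O1-C5 gains double-bond character.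

What would the structures lead one to expect? The forecaster reasoned that the two methyl groups would favour electrophilic oxygen transfer. The forecaster thought the fluorine on C2 would partly offset that. It argued that the difluorinated ring should make the peroxide more electrophilic and lower the barrier. It also assumed a penalty for the fluorine on the alkene. For the energy of reaction, the forecaster reasoned that a weak oxygen-oxygen bond and a carbon-carbon pi bond would be traded for two strong carbon-oxygen bonds, a strong carbonyl and an acid hydroxyl. The forecaster concluded that the step should be strongly exothermic.

Now I need a convention. Unless something else is named, an energy here is an electronic energy at ωB97M-V/def2-TZVP on geometries from B3LYP-D3(BJ)/def2-SVP in the gas phase and a barrier is counted from the separated molecules.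

For the climb I write down a barrier that comes to 19.5 kcal/mol above the separated molecules, in electronic energy at ωB97M-V/def2-TZVP//B3LYP-D3(BJ)/def2-SVP in the gas phase. The blind forecast of 15.0 kcal/mol for the barrier in electronic energy above the separated molecules at ωB97M-V/def2-TZVP//B3LYP-D3(BJ)/def2-SVP in the gas phase was 4.5 kcal/mol too low.

I go through the kinds of energy one at a time. Zero-point energy comes next, and I note a barrier that comes to 19.3 kcal/mol above the separated molecules, in electronic energy with zero-point energy at ωB97M-V/def2-TZVP//B3LYP-D3(BJ)/def2-SVP in the gas phase.

The enthalpy of activation is the heat content of the saddle point minus that of the starting molecules, with vibrational energy counted in. For this kind I note a barrier that comes to 19.4 kcal/mol above the separated molecules, in enthalpy at ωB97M-V/def2-TZVP//B3LYP-D3(BJ)/def2-SVP in the gas phase.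

Free energy is the next stop, and there I find a barrier that comes to 30.5 kcal/mol above the separated molecules, in free energy (harmonic, 1 atm) at ωB97M-V/def2-TZVP//B3LYP-D3(BJ)/def2-SVP in the gas phase. Treating the low modes brings me to a barrier that comes to 32.2 kcal/mol above the separated molecules, in free energy (low modes after Grimme, 1 atm) at ωB97M-V/def2-TZVP//B3LYP-D3(BJ)/def2-SVP in the gas phase. The standard state is the last change, and it leaves me with a barrier that comes to 30.3 kcal/mol above the separated molecules, in free energy (low modes after Grimme, 1 M) at ωB97M-V/def2-TZVP//B3LYP-D3(BJ)/def2-SVP in the gas phase. At B3LYP-D3(BJ)/def2-SVP in the gas phase, free energy (low modes after Grimme, 1 M) in place of electronic energy raises the barrier, counted from the separated molecules, by 10.8 kcal/mol.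

Every count up to here began at the separated molecules. That is one zero, and I want the other one too. The partners also form a complex, the minimum at the reactant end of the path. From that complex I count a barrier that comes to 24.2 kcal/mol above the complex of the two partners, in electronic energy at ωB97M-V/def2-TZVP//B3LYP-D3(BJ)/def2-SVP in the gas phase. The free-energy count from there shows a barrier that comes to 24.0 kcal/mol above the complex of the two partners, in free energy (low modes after Grimme, 1 M) at ωB97M-V/def2-TZVP//B3LYP-D3(BJ)/def2-SVP in the gas phase.

How far apart do the two zeros lie? Counted from the complex of the two partners the barrier in electronic energy at B3LYP-D3(BJ)/def2-SVP in the gas phase is 6.8 kcal/mol higher than counted from the separated molecules. One caution: in a basis of this size each partner borrows the other's basis functions once the two are close, which lowers the complex and the transition state by a few kcal/mol against the separated molecules (basis-set superposition).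

Now I follow the step to its end. I find a -58.7 kcal/mol reaction energy between the separate, relaxed molecules of the two sides, in electronic energy at ωB97M-V/def2-TZVP//B3LYP-D3(BJ)/def2-SVP in the gas phase. The blind forecast of -52.0 kcal/mol for the reaction energy in electronic energy between the separate, relaxed molecules of the two sides at ωB97M-V/def2-TZVP//B3LYP-D3(BJ)/def2-SVP in the gas phase was 6.7 kcal/mol too high. I also record a -63.7 kcal/mol reaction energy between the minima at the two ends of the path, in electronic energy at ωB97M-V/def2-TZVP//B3LYP-D3(BJ)/def2-SVP in the gas phase. I close on a -63.8 kcal/mol reaction energy between the minima at the two ends of the path, in electronic energy at B3LYP-D3(BJ)/def2-SVP in the gas phase.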